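`Br[C:1]([CH:2]=[C:5]=[O:3])=[O:4].[CH2:6]=[O:8]>>Br[C:1]1=[CH:2][C:5](=[O:3])[O:8][CH2:6][O:4]1`

`FC(F)(F)c1cccc([C:1]([CH:2]=[C:5]=[O:3])=[O:4])c1.[CH2:6]=[O:8]>>FC(F)(F)c1cccc([C:1]2=[CH:2][C:5](=[O:3])[O:8][CH2:6][O:4]2)c1`

The pair shown is made of two reactions of a single class: each time, from left to right as drawn, a [4+2] cycloaddition of an alpha-oxoketene with a carbonyl compound to a 1,3-dioxin-4-one.

The single change between the two structures is the group on C1: a bromine atom in the bromo member, a 3-(trifluoromethyl)phenyl group in the 3-(trifluoromethyl)phenyl member. On the left-hand side of each reaction stand two molecules: the alpha-oxoketene, in which C1 bears the carbonyl oxygen O4 and is joined through C2 to the ketene carbon C5 with its oxygen O3, and formaldehyde, with its double bond C6-O8. The right-hand side holds one cyclic molecule with a six-membered ring. That ring runs from C1 through C2, C5, O8, C6 and O4 back to C1. Two bonds are new on the right-hand side, O4-C6 and C5-O8, and they close the ring. C6-O8 drops to a single bond. O4-C1 and C2-C5 each drop to a single bond as well, and C1-C2 rises to a double bond. No pair of atoms bonded on the left-hand side comes apart. The changed group sits on C1 on both sides, and C1 is itself an atom whose bonds change: O4-C1 and C1-C2. C1 stands next to O4, one end of the new bond O4-C6. In the 3-(trifluoromethyl)phenyl member, a benzene ring carbon is the atom bonded to C1, and the trifluoromethyl group lies further off, at position three of that benzene ring.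

Which member has the lower, that is the more negative, reaction energy is said only for differences above 1.0 kcal/mol; right-hand side less left-hand side, taken between the separate, relaxed molecules of the two sides: that is either member's reaction energy; structures are not part of the comparison: reactants and products are those optimised at B3LYP-D3(BJ)/def2-SVP for both levels; only the level changes; the reaction energies stay electronic and in the gas phase.

At B3LYP/def2-SVP, -20.4 kcal/mol is computed as the reaction energy of the bromo member, -34.6 kcal/mol as that of the 3-(trifluoromethyl)phenyl member; the difference comes to 14.2 kcal/mol, and the lower value belongs to the 3-(trifluoromethyl)phenyl member.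

The bromo member's reaction energy at B3LYP-D3(BJ)/def2-SVP amounts to -23.9 kcal/mol, the 3-(trifluoromethyl)phenyl member's to -37.9 kcal/mol; the two differ by 14.0 kcal/mol, with the 3-(trifluoromethyl)phenyl member the lower.

Subtracting the bromo member's reaction energy from the 3-(trifluoromethyl)phenyl member's gives the energy of a formal exchange: the 3-(trifluoromethyl)phenyl member's reaction forwards, the bromo member's backwards.

Putting B3LYP-D3(BJ)/def2-SVP in place of B3LYP/def2-SVP shifts the bromo member's reaction energy by -3.5 kcal/mol and the 3-(trifluoromethyl)phenyl member's by -3.3 kcal/mol; the difference between the two changes by 0.2 kcal/mol, from -14.2 kcal/mol to -14.0 kcal/mol.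

Within the class (828 counted pairs from 470 reactions), the median sizes are 5.6 kcal/mol for the shift of a reaction energy and 0.5 kcal/mol for the change of a difference; in eight pairs out of ten the change stays at 1.1 kcal/mol or less; a lower member can be named at B3LYP/def2-SVP in 572 pairs: at B3LYP-D3(BJ)/def2-SVP the same member is lower in 503, the other in 1, and the call is too close in 68; this pair was itself counted for the class.

Given a further pair from this class, the difference at B3LYP/def2-SVP serves as the estimate at B3LYP-D3(BJ)/def2-SVP, to within 1.1 kcal/mol eight times out of ten; the lower member stays the lower in 503 of 572 pairs that can be ranked; for a single reaction energy the median shift is 5.6 kcal/mol: at least twice a difference's 0.5 kcal/mol; the 1.1 kcal/mol reflects how the differences scatter, not how accurate either level is.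

This pair's own difference changes by 0.2 kcal/mol between the two settings, within the rule's 1.1 kcal/mol; the ranking is the same both times: the 3-(trifluoromethyl)phenyl member lies lower at B3LYP/def2-SVP and at B3LYP-D3(BJ)/def2-SVP.

How often such an estimate holds was counted on some computed cases of the class; for further cases it may hold less often.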